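Which bonds have to be made and broken in `CC(C)/[N:4]=[CH:6]/[N:2](C)[C:3](C)=O>>CC(C)[N:4]([C:3](C)=O)/[CH:6]=[N:2]/C`? C3-N4 forms and C3-N2 breaks. As drawn, from left to right, this step is a 1,3-shift of an acyl group between the two nitrogens of an amidine. What else changes between the two structures? N2-C6 rises to a double bond, and C6-N4 drops to a single bond.

Now take the reacting atoms of the reactant one at a time. What does N2 carry? It has three single bonds: one to a methyl group, one to C6 and one to C3. And N4? It has a double bond to C6 and a single bond to the central carbon of an isopropyl group. C6 stands between the two nitrogens and carries one hydrogen. C3 is the carbonyl carbon of an acetyl group: it bears a methyl group and a doubly bonded oxygen, and its third bond goes to N2. Neither nitrogen bears a hydrogen, and the molecule carries no formal charge. Is there a ring anywhere? None stands in the reactant or in the product as drawn.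

Which groups keep their places? The methyl group stays on N2, the isopropyl group on N4 and the hydrogen on C6, while the carbonyl oxygen and the methyl group of the acetyl unit stay on C3. Count the atoms on each side and you find two isomers, with the same atoms joined differently.

And the product? What is new in it is the bond from N4 to C3 and the double bond between N2 and C6. N4 now bears the acetyl group and the isopropyl group, and N2 bears the methyl group.

Both barriers are electronic energies in the gas phase, counted from the reactant at its lowest located minimum, on geometries from B3LYP-D3(BJ)/def2-SVP. 40.9 kcal/mol at B3LYP-D3(BJ)/def2-SVP, 41.6 kcal/mol at ωB97M-V/def2-TZVP: this step's barrier moves by +0.7 kcal/mol between the two. Among the 68 steps of its class computed alike the median move is +1.3 kcal/mol; between +0.6 kcal/mol and +2.0 kcal/mol lie eight of ten: this step lies inside that span. For a next step of this class computed alike: add the class's median to the barrier at B3LYP-D3(BJ)/def2-SVP and allow for 0.7 kcal/mol: in eight of ten or more of these steps the sum lay that near the barrier at ωB97M-V/def2-TZVP. This step's own sum, 42.2 kcal/mol, misses its barrier at ωB97M-V/def2-TZVP by 0.6 kcal/mol: within the allowance; taken as it is, the barrier at B3LYP-D3(BJ)/def2-SVP misses that at ωB97M-V/def2-TZVP by 0.7 kcal/mol; this step is itself among the 68 steps counted.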